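What does the step `CC[C:3]#[N+:7][CH2-:1].Clc1cccc([C:9]#[N:8])c1>>CC[C:3]1=[N:7][CH2:1][N:8]=[C:9]1c1cccc(Cl)c1` build from its two molecules, and which bonds are new on its product side?

The step drawn here, read from left to right, is a 1,3-dipolar cycloaddition of a nitrile ylide to a nitrile.

An ethyl group sits on C3 of the ylide, and a triple bond joins C3 to N7, which bears a formal positive charge. N7 also carries C1, a methylene end with a formal negative charge. In the other molecule, the nitrile, a triple bond joins C9 to N8, and C9 bears a phenyl ring with a chlorine meta to the cyano group. On the product side stands one neutral molecule, a five-membered ring with two nitrogen atoms. C3-C9 is a new bond, and it puts the ethyl group and the chlorophenyl group on adjacent ring carbons. C1-N8 is a new bond as well, and it gives C1 two nitrogen neighbours, N7 and N8; C1 is the one ring atom with hydrogens. No bond is drawn as gone outright. C9-N8 is a double bond on the product side, and the triple bond of the ylide is a ring double bond there too. C1 and N7 bear no formal charge in the product.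

The energies are electronic, in the gas phase; the geometries come from B3LYP-D3(BJ)/def2-SVP and stay the same at both levels; reaction energies are differences between the separate, relaxed molecules of the two sides. This step's reaction energy is -62.3 kcal/mol at M06-2X/def2-TZVP and -66.3 kcal/mol at ωB97M-V/def2-TZVP: the reaction energy shifts by -4.0 kcal/mol. Among the 39 steps counted for this class, the same change of level shifts the reaction energy by -3.8 kcal/mol in the median, by -4.1 kcal/mol to -3.3 kcal/mol in eight of ten; this step is among those counted and lies inside that span. For a further step in this class, take 3.8 kcal/mol off its reaction energy at M06-2X/def2-TZVP to estimate the one at ωB97M-V/def2-TZVP; the margin is 0.5 kcal/mol, as far as that span reaches from the median; the margin is on the shift between the two levels alone, not on how accurate either level is. Applied to this step, the rule turns -62.3 kcal/mol into -66.1 kcal/mol (less 3.8 kcal/mol); the value computed at ωB97M-V/def2-TZVP is -66.3 kcal/mol; the difference, 0.2 kcal/mol, is inside the margin.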